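`C/[CH:3]=[C:2](\[OH:8])[CH:1]=O`

The bond to make is C1-C3 and the bond to break is C2-C1, in `C/[CH:3]=[C:2](\[OH:8])[CH:1]=O>>[H]/[O+:8]=[C-:2]/[CH:3](C)[CH:1]=O`. The bonds that change in this step: a carbon-carbon bond forms, a carbon-carbon bond breaks, a carbon-oxygen single bond becomes a double bond and a carbon-carbon double bond becomes a single bond; the members of its class, steps that start from one molecule, drawn from a public data set and recomputed here, share this pattern. Of a structure only the changing bonds, and which of them have an atom in common, decide on membership; 10 non-hydrogen atoms is the largest member's size.

Note to self, start with the reactant: an open chain of four carbons, running from the methyl carbon through C3 and C2 to C1. C1 is an aldehyde carbon, carrying its hydrogen and its doubly bonded oxygen. C2 carries the hydroxyl group through O8 and has a double bond to C3, and C3 carries the methyl group and one hydrogen. That makes it an enol with the aldehyde group attached directly at the enol carbon C2. The aldehyde group is what shifts here, from C2 over to the neighbouring C3. C2-O8 rises to a double bond and C2-C3 drops to a single bond. At the saddle point C1, C2 and C3 form a three-membered ring, with O8 outside it. New in the product: C3 is a branch point, bearing the aldehyde group beside its methyl group and hydrogen. C2 has two neighbours, O8 and C3, and is drawn with a negative formal charge. O8 bears its hydrogen and is drawn with a positive formal charge.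

On geometries from B3LYP-D3(BJ)/def2-SVP throughout: electronic energies in the gas phase, with barriers from the minimum at the reactant end of the path. The barrier of this step: 66.1 kcal/mol at B3LYP-D3(BJ)/def2-SVP; 64.0 kcal/mol at ωB97M-V/def2-TZVP; the move, -2.1 kcal/mol. That move has a median of -2.7 kcal/mol in its class (73 steps computed alike) and runs from -4.4 kcal/mol to -0.3 kcal/mol in eight of ten: this step lies inside that span. To estimate the barrier at ωB97M-V/def2-TZVP of a next step computed alike, take its barrier at B3LYP-D3(BJ)/def2-SVP, add the median of the class and keep 2.4 kcal/mol as allowance; eight of ten or more of the counted steps lay inside. Two distances for this step: 2.1 kcal/mol between its barriers at B3LYP-D3(BJ)/def2-SVP and at ωB97M-V/def2-TZVP as they stand, 0.6 kcal/mol once the median is added (63.4 kcal/mol): the latter is within the allowance. The 73 steps counted include this step.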